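A: Take the groups around the reacting atoms in `C[C:8](C)([O:3][c:10]1[cH:6][c:5](Cl)[cH:11]cc1N1[C@H](c2ccc(Cl)cc2)SCC1=O)[CH:2]=[CH2:4]>>[C:5]1([C@H:6]([C:10](=[O:3])C(=C[CH:11]=1)N1[C@H](c2ccc(Cl)cc2)SCC1=O)[CH2:4][CH:2]=[C:8](C)C)Cl`. C8 bears two methyl groups, the alkene carbon C2 and O3, and O3 joins it to the ring carbon C10. C4 is the terminal alkene carbon. C6, a ring neighbour of C10, bears a hydrogen and is bonded to C5, which bears chlorine. On the other side of C10, the ring carries the nitrogen of a cyclic amide.

A: Read left to right, the step is the Claisen rearrangement of an allyl aryl ether.

B: Which bonds have to change?

A: C4-C6 forms and C8-O3 breaks. As drawn, C2-C8, O3-C10 and C5-C11 each rises to a double bond, while C4-C2, C10-C6 and C6-C5 each falls to a single bond.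

B: Then what is open? How long are the two bonds at the transition state, how much bond order does each carry, and how high is the barrier?

A: Begin with the two structures on either side. The reactant has C8-O3 measuring 1.47 Å in the path's first minimum, and the product has a C4-C6 length of 1.57 Å at the path's product end.

B: And at the saddle point?

A: The optimised structure has lengths of 2.20 Å for C4-C6 and 2.20 Å for C8-O3 at the transition state.

B: How much bonding do those two distances carry?

A: Here, Wiberg bond orders were taken from GFN2-xTB. The calculation returns a bond order of 0.31 for C4-C6 in the transition structure beside a bond order of 0.22 for C8-O3.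

B: What about the chain from C8 to C4?

A: It shows a bond order of 1.41 for C2-C8 and a bond order of 1.49 for C4-C2.

B: And the ring?

A: Around C10 stand a bond order of 1.46 for O3-C10 and a bond order of 1.19 for C10-C6. Around C5 stand a bond order of 1.27 for C6-C5 and a bond order of 1.52 for C5-C11.

B: How high is the climb?

A: For the energies, numbers mean gas-phase electronic energy, counted from the path's first minimum, except where stated. Behind the energies and structures stands OrbMol v2 (a neural network potential). This step has a barrier that comes to 30.1 kcal/mol. A single initial conformer stands behind the barrier.

B: And the balance between reactant and product?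

A: The calculation shows a reaction energy of 6.4 kcal/mol between the minima at either end. The potential mimics ωB97M-V in def2-TZVPD. The energy of the saddle point was lowered by three tenths of a kcal/mol, to match DFT on steps of this kind.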